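As a synthetic chemist I start with the drawings. In `[N-:2]=[N+:9]=[CH:4]c1ccccc1` a phenyl ring sits on C4, the diazo carbon. In `CN(C)C(=O)C=[N+]=[N-]` a dimethylcarbamoyl group sits on that same carbon. The partner in both reactions is the alkyne `C[C:3]#[C:7]c1ccoc1`, with a methyl group on C3 and a furan ring on C7. For the phenyl member the reaction as drawn is `c1ccc([CH:4]=[N+:9]=[N-:2])cc1.C[C:3]#[C:7]c1ccoc1>>C[C:3]1=[C:7](c2ccoc2)[N:2]=[N:9][C@H:4]1c1ccccc1`. For the dimethylcarbamoyl member the same closure gives `C[C:3]1=[C:7](c2ccoc2)[N:2]=[N:9][C@@H:4]1C(=O)N(C)C`. C4-C3 forms, N2-C7 forms, and a ring of five atoms closes. C4-N9 drops to a single bond, and C3-C7 drops from a triple to a double bond. The one group that changes stands directly on C4, an atom that gains a bond.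

The forecaster judged that neither the methyl group nor the furan ring would pull electron density strongly. The forecaster reasoned that the filled orbital of the diazo compound would meet the empty orbital of the alkyne as the decisive interaction. The forecaster assumed that a withdrawing group on C4 would push the barrier up. It argued that the amide carbonyl would pull negative charge into its oxygen and lower the filled orbital of the diazo compound. The phenyl ring was expected to drain no charge into a heteroatom and to leave the diazo compound more nucleophilic. The forecaster concluded that the phenyl member would have the lower barrier. The forecaster guessed a size for the gap as well.

The level is ωB97M-V/def2-TZVP//B3LYP-D3(BJ)/def2-SVP in the gas phase, the energies are given in electronic energy and a barrier is counted from the separated molecules, unless something else is named. The blind forecast that the phenyl member would have the lower barrier holds: the barrier in electronic energy above the separated molecules at ωB97M-V/def2-TZVP//B3LYP-D3(BJ)/def2-SVP in the gas phase for the dimethylcarbamoyl member, 22.4 kcal/mol, is higher than that for the phenyl member, 18.4 kcal/mol. On the size of the gap, the blind forecast of 3.0 kcal/mol for the gap by which the phenyl member would lie below the other, both barriers taken in electronic energy above the separated molecules at ωB97M-V/def2-TZVP//B3LYP-D3(BJ)/def2-SVP in the gas phase, came out 1.0 kcal/mol too small, which counts as a hit. Going from the phenyl ring to the dimethylcarbamoyl group on C4, the barrier in electronic energy above the separated molecules at ωB97M-V/def2-TZVP//B3LYP-D3(BJ)/def2-SVP in the gas phase of the dimethylcarbamoyl member lies 4.0 kcal/mol above that of the phenyl member.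

Now the transition states themselves. In the phenyl member the reacting atoms form a ring of five atoms. The dimethylcarbamoyl member also shows a ring of five atoms, in the s-trans form, with the carbonyl oxygen on the side of its bond to C4 away from the double bond C4-N9. Bond orders are Wiberg bond orders in the IAO basis, at B3LYP-D3(BJ)/def2-SVP. The bond to ask about is C4-C3, at the carbon that carries the changed group, and then N2-C7, at the terminal nitrogen. The two members are about the same in the mean share of their change in bond order that the two forming bonds have made, the share of its change in bond order that C4-C3 has made and the share of its change in bond order that N2-C7 has made, all at the transition state. As for the place of the saddle point along the path, the transition state is early in both members.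

How evenly do the two new bonds come in? The phenyl member has a synchronicity of 0.91 at the transition state of the phenyl member, and the dimethylcarbamoyl member has a synchronicity of 0.86 at the transition state of the dimethylcarbamoyl member.

At the end of the step stands the finished ring, and the reaction energy in electronic energy between the separate, relaxed molecules of the two sides at ωB97M-V/def2-TZVP//B3LYP-D3(BJ)/def2-SVP in the gas phase for the phenyl member, -53.0 kcal/mol, is lower than that for the dimethylcarbamoyl member, -50.6 kcal/mol. Read at the level used for the geometries, the barrier in electronic energy above the separated molecules at B3LYP-D3(BJ)/def2-SVP in the gas phase for the dimethylcarbamoyl member, 17.4 kcal/mol, is higher than that for the phenyl member, 15.0 kcal/mol.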